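`COC(OC)[C:2]1=[C:6](C)[C@H:3]2CC[C@@H:1]1[C:5]2=[O:7]`

The bonds to be broken are C3-C5 and C1-C5, and you will find none marked to be made in the drawing: `COC(OC)[C:2]1=[C:6](C)[C@H:3]2CC[C@@H:1]1[C:5]2=[O:7]>>COC(OC)[C:2]1=[CH:1]CC[CH:3]=[C:6]1C.[C-:5]#[O+:7]`. As drawn, from left to right, this step is a cheletropic loss of carbon monoxide from a cyclic ketone to a diene. What is the reactant? It is a bicyclic ketone: a six-membered carbon ring holds C1, C2, C6 and C3 in a row, two methylene groups close that ring, and the carbonyl carbon C5 bridges C1 and C3. What sits at the reacting atoms? C1 and C3 each carry one hydrogen, and C5 holds O7 by a double bond. The ring double bond is C6-C2: C2, joined to C1, bears the dimethoxymethyl group, and C6, joined to C3, bears a methyl group. What comes out? You get two molecules. One is the six-membered ring, now free of C5, where C2-C1 rises to a double bond, C3-C6 rises to a double bond, and C6-C2 drops to a single bond. The other is C5 with O7, carbon monoxide, drawn with a triple bond, a negative formal charge on C5 and a positive one on O7. Nothing was optimised in a solvent model: the gas-phase geometries are kept, and the energy in such a model is computed on them as they are; barriers are told in electronic energy, at B3LYP-D3(BJ)/def2-SVP; every barrier is taken from the reactant at its lowest located minimum. For this step a barrier of 38.1 kcal/mol in a conductor-like polarizable continuum model of acetonitrile stands beside one of 38.9 kcal/mol in the SMD (solvation model based on density) continuum model of acetonitrile; that makes a shift of +0.8 kcal/mol. Among the steps counted for the class, 453 in all, eight of ten shifts lie from +1.0 kcal/mol to +2.1 kcal/mol, around a median of +1.3 kcal/mol; this step belongs to those counted and lies below that span. With a further step of the class in view, add 1.3 kcal/mol to the value in the conductor-like model of acetonitrile, and the result estimates that step's barrier in the SMD model of acetonitrile, plus or minus 0.8 kcal/mol, the farthest that the span runs from its median; what the margin covers is the shift's spread among the counted steps, not a model's error; more than half of the median shift is margin here (0.8 kcal/mol of 1.3 kcal/mol): the direction carries to a further step, the size much less so. For the step at hand, 38.1 kcal/mol plus 1.3 kcal/mol gives 39.4 kcal/mol; in the SMD model of acetonitrile the calculation finds 38.9 kcal/mol, so that 0.5 kcal/mol lies between the two, inside the margin; with nothing added the gap would be 0.8 kcal/mol; a step past the span's end nearer the median may still be inside the margin, which goes by the longer side.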